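`C[C@H:8]1[CH:3]=[C:4](C2CC2)[CH2:1][C:7](=O)[O:9]1`

C8 carries a methyl group and one hydrogen, and it is the stereocentre as drawn. C4 carries a cyclopropyl group, C3 one hydrogen. C1 is a plain methylene that links C4 to C7. C7 is the carbonyl carbon, with its exocyclic oxygen, and it is bonded to the ring oxygen O9, which in turn is bonded to C8.

So the reactant is `C[C@H]1C=C(C2CC2)CC(=O)O1`, and for my own bookkeeping the labelled form is `C[C@H:8]1[CH:3]=[C:4](C2CC2)[CH2:1][C:7](=O)[O:9]1`. It's a lactone with a six-membered ring and one carbon-carbon double bond in that ring. Walking round the ring: O9, C8, C3, C4, C1, C7, back to O9.

The whole step, drawn with labels: `C[C@H:8]1[CH:3]=[C:4](C2CC2)[CH2:1][C:7](=O)[O:9]1>>C/[CH:8]=[CH:3]/[C:4](C1CC1)=[CH2:1].O=[C:7]=[O:9]`.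

Two ring bonds go: C1-C7 breaks and C8-O9 breaks, which opens the ring at two places and cuts it into two molecules. C1-C4 rises to a double bond, C3-C8 rises to a double bond, and O9-C7 rises to a double bond. C4-C3 drops to a single bond. No hydrogen moves anywhere in this step.

The fragment that leaves is carbon dioxide, `O=[C:7]=[O:9]`, made of C7, O9 and the old carbonyl oxygen. The other product is the diene `[CH2:1]=[C:4](/[CH:3]=[CH:8]/C)C1CC1`. Read along its chain: C1, C4, C3, C8. C1 is now the terminal methylene. The cyclopropyl group stays on C4, an inner carbon of the diene, and its three-membered ring is intact. The methyl group stays on C8, at the far end of the chain. The double bond C3-C8 is drawn (E), and C8 is no longer a stereocentre.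

This reaction's class has a card, which rests on 53 reactions of our own computing; each is, as drawn, a retro-hetero-Diels-Alder loss of carbon dioxide from a 3,6-dihydro-2-pyranone to a diene, and has a path that joins its two ends; all of them are computed here along the path that forms the new stereogenic double bond in the (E) form, and start from a 3,6-dihydro-2-pyranone with groups at position 6 and on the double bond. At ωB97M-V/def2-TZVP//B3LYP-D3(BJ)/def2-SVP in the gas phase, all energies are electronic; a barrier counts from the minimum at the reactant end of the path. The card's barriers have a median of 40.6 kcal/mol; eight of ten lie between 36.3 kcal/mol and 50.2 kcal/mol. How far such an estimate carries, the members show: left out in turn and given the median of the others, they are missed by 4.9 kcal/mol on the mean; for 21% of them the estimate lies within two kcal/mol. This reaction's own estimate, made without it, is 40.7 kcal/mol. Computed for this reaction itself, the barrier is 36.1 kcal/mol. This barrier lies under the lower end of the span in which eight of ten of the card's barriers lie. The estimate is 4.6 kcal/mol too high; this miss is about as large as the card's mean error, 4.9 kcal/mol. At the saddle point, C1-C7 measures 1.69 Å to 1.81 Å in eight of ten of the card's reactions, 1.74 Å by the card's estimate and 1.69 Å in the calculation; C8-O9 measures 2.20 Å to 2.26 Å in eight of ten of the card's reactions, 2.23 Å by the card's estimate and 2.27 Å in the calculation. By how far its bonds have changed, this is a central transition state.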